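`CCC[N-:6]/[N+:8](C)=[N:5]/C.C[CH:9]=[CH2:1]`

Let me start with the ring. Five atoms make it: N6, N8, N5, C1 and C9. I write the step down as drawn: `CCC[N-:6]/[N+:8](C)=[N:5]/C.C[CH:9]=[CH2:1]>>CCC[N:6]1[N:8](C)[N:5](C)[CH2:1][C@H:9]1C`. As drawn, from left to right, this step is a 1,3-dipolar cycloaddition of an azimine to an alkene.

I read the left partner atom by atom. It is a chain of three nitrogens. N6 carries the propyl group and a formal negative charge. N8 stands in the middle, with a methyl group and a formal positive charge. N5 carries the other methyl group, and a double bond joins it to N8. The right partner is the alkene. C1 is its methylene end. C9 carries the methyl group, and a double bond joins it to C1.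

Now the bonds. Two bonds form: N5-C1 and N6-C9. N5-N8 drops to a single bond. C1-C9 drops to a single bond. I check the drawn product. It has a ring of five atoms: three nitrogens in a row, then two carbons. Its formal charges are gone. C9 keeps its methyl group and is a stereocentre, joined to N6. N5 keeps its methyl group and is joined to C1. The propyl group stays on N6. The shape at the transition state is exo.

That settles the drawing. I fix my terms for the walk along the path. Here the level is B3LYP-D3(BJ)/def2-SVP in the gas phase, energies are told in electronic energy and a barrier is measured from the complex of the two partners, save where something else is named. Bond orders are Wiberg bond orders in the IAO basis.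

I take the path from the reactant end. The atoms to watch are N5 and C1, and N6 and C9. 27% into the stretch of the path in which the bonds change, the electronic energy at B3LYP-D3(BJ)/def2-SVP in the gas phase stands at 15.0 kcal/mol above the complex of the two partners; N5-C1 is 2.36 Å long (bond order 0.15), N6-C9 is 2.48 Å long (0.14).

Where does the transition state lie? 51% of the stretch of the path in which the bonds change lies before the transition state. How high does it stand? The climb comes out as a barrier that comes to 20.7 kcal/mol in electronic energy above the complex of the two partners at B3LYP-D3(BJ)/def2-SVP in the gas phase. Right beside it stands a barrier that comes to 23.6 kcal/mol in electronic energy above the complex of the two partners at ωB97M-V/def2-TZVP//B3LYP-D3(BJ)/def2-SVP in the gas phase. How far have the two forming bonds come there? At the transition state the two forming bonds stand, on average, at 41% of their change in bond order; under 40% counts as early and over 60% as late, so it is central; the per cent of the stretch measures something else, the place on the way. The path has a single stage.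

I go on past the saddle point, and again I watch N5-C1 and N6-C9. 97% into the stretch of the path in which the bonds change, the electronic energy at B3LYP-D3(BJ)/def2-SVP in the gas phase stands at 12.4 kcal/mol below the complex of the two partners; N5-C1 is 1.54 Å long (bond order 0.95), N6-C9 is 1.66 Å long (0.89). The path goes on beyond the point at 97% of that stretch: the energy there is still 10.0 kcal/mol above the minimum at the product end of the path. The calculation gives a reaction energy that comes to -22.4 kcal/mol in electronic energy between the minima at the two ends of the path at B3LYP-D3(BJ)/def2-SVP in the gas phase.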